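I start with the reactant, `[H]/[N:1]=[C:2]([NH2:5])/[C:4](O)=[C:9](/C)O`, and read off what sits where. C2 is the amidine carbon. It carries the imine nitrogen N1, the amino nitrogen N5 and the carbon C4. C4 bears a hydroxyl group and is drawn with a double bond to C9. C9 bears a methyl group and a second hydroxyl group. N5 holds two hydrogens and keeps them throughout.

Now the product, `C[C:9]([NH2:5])(O)[C:4](O)=[C:2]=[NH:1]`. The amino group has moved. N5 is attached to C9, and C9 now has four single bonds: to the methyl group, to the hydroxyl group, to N5 and to C4. I write the whole change down with its labels: `[H]/[N:1]=[C:2](/[C:4](O)=[C:9](/C)O)[NH2:5]>>C[C:9](O)([C:4](O)=[C:2]=[NH:1])[NH2:5]`.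

I go through the bonds one by one. C9-N5 forms. C2-N5 breaks. C4-C9 drops to a single bond. C4-C2 rises to a double bond. C2 ends up with two double bonds as drawn, one to C4 and one to N1.

What does the saddle point look like? The reacting atoms C2, C4, C9 and N5 form a ring of four atoms there. The amino group passes from one end of a three-carbon chain to the other.

Next I need energies, and I fix the convention once: the level is B3LYP-D3(BJ)/def2-SVP in the gas phase and the energies are given in electronic energy, unless something else is named; a barrier is counted from the minimum at the reactant end of the path. The saddle point and the minima on both sides were optimised at that level. Every other level is a single point on those structures.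

My questions are these. How high is the barrier at the geometry's own level? How much does the number move when the level changes? Which way does it move?

The barriers come before anything else; keeping the structures of the saddle point and of the minima on both sides as B3LYP-D3(BJ)/def2-SVP gave them, the barrier in electronic energy above the minimum at the reactant end of the path in the gas phase is 68.7 kcal/mol at B3LYP-D3(BJ)/def2-SVP, 69.3 kcal/mol at B3LYP/def2-SVP, 67.7 kcal/mol at M06-2X/def2-TZVP and 65.5 kcal/mol at ωB97M-V/def2-TZVP.

Then the reaction energies, level by level in the same order. At the geometry's own level the step has a 36.7 kcal/mol reaction energy in electronic energy between the minima at the two ends of the path at B3LYP-D3(BJ)/def2-SVP in the gas phase. With the dispersion term left out, I get a 36.9 kcal/mol reaction energy in electronic energy between the minima at the two ends of the path at B3LYP/def2-SVP//B3LYP-D3(BJ)/def2-SVP in the gas phase. The third level in the row yields a 31.0 kcal/mol reaction energy in electronic energy between the minima at the two ends of the path at M06-2X/def2-TZVP//B3LYP-D3(BJ)/def2-SVP in the gas phase. The fourth yields a 31.0 kcal/mol reaction energy in electronic energy between the minima at the two ends of the path at ωB97M-V/def2-TZVP//B3LYP-D3(BJ)/def2-SVP in the gas phase.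

What does the dispersion term do to the barrier? Here, at B3LYP-D3(BJ)/def2-SVP, in electronic energy, the D3(BJ) dispersion term moves the barrier, counted from the minimum at the reactant end of the path, by 0.6 kcal/mol, which counts as about the same.

One shift against the geometry's own level remains to be told: in electronic energy in the gas phase, the change from B3LYP-D3(BJ)/def2-SVP to ωB97M-V/def2-TZVP//B3LYP-D3(BJ)/def2-SVP lowers the barrier, counted from the minimum at the reactant end of the path, by 3.2 kcal/mol.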